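In `C[S:3]C.Fc1cc(F)cc([C:6](=[O:8])[O:1][OH:9])c1>>C[S:3](C)=[O:9].Fc1cc(F)cc([C:6]([OH:8])=[O:1])c1` the bonds to be made are S3-O9 and H9-O8, and the bonds to be broken are O9-H9 and O9-O1. The step drawn here, read from left to right, is an oxidation of a sulfide or thiophene at sulfur by a peracid.

What are the two molecules? One is a sulfide: S3 carries two methyl groups and has two single bonds in all. The other is a peracid built on a benzene ring. C6 is attached to that ring, double-bonded to O8 and single-bonded to O1. O1 is joined to O9, and O9 carries H9. The ring also bears two fluorine atoms, each meta to the ring carbon that holds C6.

Which oxygen does S3 meet? It meets O9, the end atom of the peroxy chain. O9 has two bonds in the peracid, one to O1 and one to H9. The reaction as drawn takes both away and joins O9 to S3.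

Where does H9 go? It passes from O9 to O8, the carbonyl oxygen of the same molecule. Along the chain, C6 and O1 lie between these two oxygens.

What becomes of C6? It keeps its bond to the ring and its two oxygens, and the bonds to those oxygens change their order. O1-C6 rises to a double bond, and C6-O8 drops to a single bond.

What is new in the products? S3 now bears O9 as a doubly bonded oxygen beside its two methyl groups, which makes a sulfoxide. The peracid has become a carboxylic acid, with O1 as its carbonyl oxygen and O8 as its hydroxyl oxygen, bearing H9.

The geometries come from B3LYP-D3(BJ)/def2-SVP; the barriers, electronic energies in the gas phase, count from the separated molecules. -2.9 kcal/mol: by so much this step's barrier moves from M06-2X/def2-TZVP, 14.9 kcal/mol, to ωB97M-V/def2-TZVP, 12.0 kcal/mol. Eight of ten of the 68 steps of its class computed alike show a move between -3.6 kcal/mol and -2.9 kcal/mol, with a median of -3.1 kcal/mol: this step lies at the upper edge of that span. For a next step of this class computed alike: add the class's median to the barrier at M06-2X/def2-TZVP and allow for 0.5 kcal/mol: in eight of ten or more of these steps the sum lay that near the barrier at ωB97M-V/def2-TZVP. On this step itself 14.9 kcal/mol with the median added gives 11.8 kcal/mol, 0.2 kcal/mol from the 12.0 kcal/mol at ωB97M-V/def2-TZVP: within that allowance; taken as it is, the barrier at M06-2X/def2-TZVP misses that at ωB97M-V/def2-TZVP by 2.9 kcal/mol; this step is itself among the 68 steps counted.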